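`CC[C:9]#[N+:3][CH2-:5].CC(=O)O[CH:2]=[CH2:1]>>CC[C:9]1=[N:3][CH2:5][CH2:1][C@H:2]1OC(C)=O`

`CC[C:9]#[N+:3][CH2-:5].FC(F)(F)[CH:2]=[CH2:1]>>CC[C:9]1=[N:3][CH2:5][CH2:1][C@@H:2]1C(F)(F)F`

The two reactions shown share their class: either one, taken from left to right as drawn, is a 1,3-dipolar cycloaddition of a nitrile ylide to an alkene.

The acetoxy member and the trifluoromethyl member start from one and the same nitrile ylide: an ethyl group on C9, then N3, then the methylene end C5, with a positive formal charge on N3 and a negative one on C5. Its partner on the left-hand side is in each case an alkene with a methylene end C1 double-bonded to C2. The right-hand side of each member is a single molecule with no formal charges. That molecule holds a five-membered ring. The ring consists of C9, N3, C5, C1 and C2. Two bonds are new on the right-hand side: C9-C2 and C5-C1. C2-C1 drops to a single bond, and the carbon-nitrogen triple bond of the ylide stands as a double bond in the ring. No pair of atoms joined on the left-hand side is parted on the right-hand side. The one group changed is the substituent on C2: an acetoxy group, bound through its ester oxygen, in the acetoxy member, and a trifluoromethyl group, bound through its carbon, in the trifluoromethyl member. On both sides this group stands directly on C2, an atom whose bonds change; on the right-hand side C2 is the ring carbon next to C9.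

A difference of 1.0 kcal/mol or less is too close to call; above that, the lower reaction energy is the more negative or less positive one; the reaction energies compared are electronic ones, for the gas phase; the four numbers rest on the structures optimised at B3LYP-D3(BJ)/def2-SVP; right-hand side less left-hand side, taken between the separate, relaxed molecules of the two sides: that is either member's reaction energy. Taken at B3LYP-D3(BJ)/def2-SVP, the reaction energy is -72.1 kcal/mol in the acetoxy member's case and -75.8 kcal/mol in the trifluoromethyl member's: the trifluoromethyl member is lower in reaction energy by 3.7 kcal/mol. At B3LYP-D3(BJ)/def2-TZVP, -67.0 kcal/mol is computed as the reaction energy of the acetoxy member, -69.0 kcal/mol as that of the trifluoromethyl member: the trifluoromethyl member is lower in reaction energy by 2.0 kcal/mol. The difference, the trifluoromethyl member's reaction energy less the acetoxy member's, is what a formal exchange would cost or give: the trifluoromethyl member's reaction forwards together with the acetoxy member's backwards. Between B3LYP-D3(BJ)/def2-SVP and B3LYP-D3(BJ)/def2-TZVP the shifts in reaction energy are +5.1 kcal/mol for the acetoxy member, +6.8 kcal/mol for the trifluoromethyl member; the difference reads -3.7 kcal/mol at B3LYP-D3(BJ)/def2-SVP and -2.0 kcal/mol at B3LYP-D3(BJ)/def2-TZVP and so changes by 1.7 kcal/mol. From 315 reactions of this class 328 pairs were formed and counted: the median shift of a reaction energy is 5.0 kcal/mol in size, the median change of a difference 0.5 kcal/mol; eight in ten differences change by 1.1 kcal/mol or less; 225 pairs can be ranked at B3LYP-D3(BJ)/def2-SVP, and at B3LYP-D3(BJ)/def2-TZVP the ranking is unchanged in 195, reversed in none and lost, as too close, in 30; this pair was itself counted for the class. For one more pair from the class, the difference at B3LYP-D3(BJ)/def2-TZVP can be put equal to the one at B3LYP-D3(BJ)/def2-SVP, a rule that is off by 1.1 kcal/mol or less eight times out of ten; in 195 of the 225 ranked pairs the lower member stays the same; for a single reaction energy the median shift is 5.0 kcal/mol: at least twice a difference's 0.5 kcal/mol; what is measured is the change of level, not the error of either level. Carried over unchanged, this pair's difference would be off by 1.7 kcal/mol, outside the 1.1 kcal/mol allowed; and the trifluoromethyl member keeps the lower reaction energy from B3LYP-D3(BJ)/def2-SVP to B3LYP-D3(BJ)/def2-TZVP.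

How often such an estimate holds was counted on some computed cases of the class; for further cases it may hold less often.

B3LYP-D3(BJ)/def2-TZVP puts the reaction energies too high: on the same geometries ωB97M-V/def2-TZVP gives -78.5 kcal/mol for the acetoxy member and -80.9 kcal/mol for the trifluoromethyl member.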